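Look at the two reactants as drawn before you think about any energy. The first is `C[C:3](N)=[O:4]`: the carbonyl carbon C3 bears a methyl group and an amino group and is double-bonded to O4. The second is `C[CH2:6][N:7]=O`: the methylene carbon C6 bears a methyl group and is bonded to N7, and N7 is double-bonded to an oxygen of its own.

What can these two do to one another? Both channels share one bond that is given up: C6-N7 breaks. In both, the reacting atoms form a ring of four atoms at the transition state, made of C3, O4, C6 and N7. The fork lies in which fragment lands on which atom of the carbonyl group. In channel 1, N7-C3 forms and C6-O4 forms, and the product is `C[C:3](N)([O:4][CH2:6]C)[N:7]=O`. In channel 2, C6-C3 forms and N7-O4 forms, and the product is `C[C:3](N)([O:4][N:7]=O)[CH2:6]C`. In each product, C3-O4 drops to a single bond.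

Which sense of addition would you bet on from the drawings alone? A forecaster who saw only the structures reasoned that the amino group should push electron density onto the carbonyl oxygen and leave the carbonyl carbon as the electrophilic site. It reasoned that the lone pair on the nitroso nitrogen should suit that carbon, and that the ethyl carbon should be well received by the oxygen. The forecaster argued that the other sense would ask an unactivated alkyl carbon to arrive like a carbanion, and that a weak nitrogen-oxygen bond would be bought in place of a sturdy carbon-oxygen bond. The forecaster expected that channel 1 would have the lower barrier, with a clear gap.

Now the saddle points. A word on terms: by bond order is meant the Wiberg bond order in the IAO basis, at B3LYP-D3(BJ)/def2-SVP on the data set's geometries. How far has each bond come in channel 1? The calculation finds that C6-N7 has made 67% of its change in bond order at the transition state of channel 1, and N7-C3 has made 65% of its change in bond order. For the bond to oxygen, C6-O4 has made 41% of its change in bond order. Set side by side, N7-C3 is further along than C6-O4 at the transition state of channel 1.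

Turn to channel 2. There the calculation finds that C6-N7 has made 72% of its change in bond order at the transition state of channel 2. For the two new bonds, C6-C3 has made 46% of its change in bond order, and N7-O4 has made 50% of its change in bond order. Of the two bonds at C6, at the transition state of channel 2, C6-N7 is further along than C6-C3. Over both saddle points, the transition state is central in both channels, and the two channels are about the same in the mean share of their change in bond order that the three forming and breaking bonds have made and the synchronicity, all at the transition state.

How high are the barriers? One convention for the energies: what follows is electronic energy at B3LYP-D3/TZVP in the gas phase wherever nothing else is named, with each barrier counted from the separate reactants, each as the data set optimised it on its own. The energies are the RGD1 data set's own, at B3LYP-D3/TZVP; the set assigned each saddle point to its reaction with a trained classifier and reports no path followed from any of them at a DFT level; bond orders and charges are ours, at B3LYP-D3(BJ)/def2-SVP on the data set's geometries. On which barrier the calculation puts below the other: the blind forecast that channel 1 would have the lower barrier does not hold: the barrier in electronic energy at B3LYP-D3/TZVP in the gas phase (above the separate reactants, each as the data set optimised it on its own) on channel 2, 58.5 kcal/mol, is lower than that on channel 1, 61.8 kcal/mol. As the calculation has it, the barrier in electronic energy at B3LYP-D3/TZVP in the gas phase (above the separate reactants, each as the data set optimised it on its own) of channel 2 lies 3.3 kcal/mol below that of channel 1. On the size of the gap: the blind forecast of 12.0 kcal/mol for the gap by which channel 1 would lie below the other, both barriers taken in electronic energy at B3LYP-D3/TZVP in the gas phase (above the separate reactants, each as the data set optimised it on its own), came out 15.3 kcal/mol too large. On the product sides, the calculation finds that the reaction energy in electronic energy at B3LYP-D3/TZVP in the gas phase (between the molecules of the two sides, each as the data set optimised it on its own) on channel 1, 14.1 kcal/mol, is higher than that on channel 2, 10.9 kcal/mol. The verdict between the two, by the calculated barriers: channel 2 is favoured over channel 1, of the channels that the data set holds from this reactant.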